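How high is the barrier of this step? I write it out: `CCC/[C:9](=[CH:7]/[N-:6][N+:10]#[C:5]C)[CH3:8]>>CCC[C:9](/[CH:7]=[N:6]\[N:10]=[CH:5]\C)=[CH2:8]`.

The step drawn here, read from left to right, is a [1,6] shift of hydrogen from a methyl group, cis to the dipole on the far carbon of the vinyl group, to the nitrile carbon of an N-vinyl nitrile imine, giving an azine. This shift is one of two rival steps of this nitrile imine, and this calculation does not show it to beat the other, ring closure to a 4H-pyrazole.

I read the left side. C5 is the nitrile carbon and carries a methyl group. It is triple-bonded to N10, which bears the positive charge. N6 bears the negative charge and links N10 to C7. C7 is double-bonded to C9. C9 holds a propyl chain and C8, a methyl carbon with H8 on it.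

Now the right side. One bond forms: H8-C5. One breaks: H8-C8. C8-C9 rises to a double bond. C9-C7 drops to a single bond. C7-N6 rises to a double bond. N10-C5 is drawn triple on the left and double on the right. So H8 travels from one end of the chain to the other, and the bonds between C8 and C5 are redrawn.

I ask three things. Where is H8 at the saddle point? Has it picked up charge there? What has happened along the chain at that point?

I start with the geometry. The optimised structure has 1.39 Å for H8-C5 and 1.34 Å for H8-C8 at the transition state. The charges are IAO charges and the bond orders are of Wiberg's kind, in the IAO basis, at B3LYP-D3(BJ)/def2-SVP. The same point carries H8-C5 with a bond order of 0.42 at the transition state and H8-C8 with a bond order of 0.50. How far has each bond come? H8-C5 has made 45% of its change in bond order, and H8-C8 has made 47% of its change in bond order. H8-C8 and H8-C5 are about equally far along at the transition state.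

Now the charge. The calculation has a charge of 0.12 e on H8 at the reactant end of the path and a charge of 0.12 e on H8 at the transition state. For C5, the carbon that takes H8, I set a charge of -0.02 e on C5 at the reactant end of the path beside a charge of 0.01 e on C5 at the transition state.

The chain next. I look at the saddle point again and find C8-C9 with a bond order of 1.28, C7-N6 with a bond order of 1.34 and C9-C7 with a bond order of 1.47. Around N10 I find N10-C5 with a bond order of 1.97 and N10-N6 with a bond order of 1.37.

Where does this put the saddle point between the two ends? On average the two forming and breaking bonds stand at 46% of their change in bond order. The saddle point is central, and the path runs in one stage.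

Only now the height. Energies are given in free energy (harmonic, 1 M) at ωB97M-V/def2-TZVP//B3LYP-D3(BJ)/def2-SVP in the gas phase and a barrier is counted from the reactant at its lowest located minimum, unless something else is named. The computed step faces a barrier of 26.0 kcal/mol in free energy (harmonic, 1 M) above the reactant at its lowest located minimum at ωB97M-V/def2-TZVP//B3LYP-D3(BJ)/def2-SVP in the gas phase. Does a change of medium move it? At B3LYP-D3(BJ)/def2-SVP, in electronic energy, the SMD (solvation model based on density) continuum model of acetonitrile in place of the gas phase moves the barrier, counted from the reactant at its lowest located minimum, by 0.3 kcal/mol: the two values count as about the same.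

Where does the step end? In the calculation, it closes with a reaction energy of -22.5 kcal/mol in free energy (harmonic, 1 M) between the reactant and the product, each at its lowest located minimum at ωB97M-V/def2-TZVP//B3LYP-D3(BJ)/def2-SVP in the gas phase.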